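`C1COC([C:8]#[N+:2][S-:5])O1.N#CC[N:7]=[CH2:9]`

We begin with the one thing we change: the group on C8. In one member that group is propyl, in the other it is 1,3-dioxolan-2-yl, and every other atom stays as drawn. Let us put the dioxolanyl reaction on the board: `C1COC([C:8]#[N+:2][S-:5])O1.N#CC[N:7]=[CH2:9]>>N#CC[N:7]1[C:8](C2OCCO2)=[N:2][S:5][CH2:9]1`. For the propyl member, the partner that changes is `CCCC#[N+][S-]`. The other partner, `C=NCC#N`, is common to both.

Now we read the drawing. C8 is triply bonded to N2, and N2 carries S5, with a formal plus on N2 and a formal minus on S5. In the common partner, N7 is doubly bonded to the methylene carbon C9. C8-N7 forms, S5-C9 forms, C8-N2 drops to a double bond, and N7-C9 drops to a single bond. The product carries a five-membered ring. The group we changed sits directly on C8, an atom that gains a bond.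

That leaves us with some open questions. What does a change on this atom do to the barrier? Does it reach only the new bond at C8, or also the new bond at the other end? What happens to the charge on C8 itself?

Let us settle our terms for the energies. What follows is electronic energy at ωB97M-V/def2-TZVP on geometries from B3LYP-D3(BJ)/def2-SVP in the gas phase, with each barrier counted from the complex of the two partners, wherever nothing else is named. For the barrier itself, from the propyl member to the 1,3-dioxolan-2-yl member the barrier in electronic energy above the complex of the two partners at ωB97M-V/def2-TZVP//B3LYP-D3(BJ)/def2-SVP in the gas phase goes down by 3.5 kcal/mol, from 11.6 kcal/mol to 8.1 kcal/mol.

Next we set the two transition states side by side and take them one feature at a time. By bond order is meant the Wiberg bond order in the IAO basis, by charge the IAO charge, at B3LYP-D3(BJ)/def2-SVP. We start at the atom that carries the group, with its new bond C8-N7: the two members are about the same in the share of its change in bond order that C8-N7 has made, the charge on S5, the charge on N7 and the charge on C9, all at the transition state.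

Our next question concerns the other new bond, S5-C9. How far has it come in each member? Here the share of its change in bond order that S5-C9 has made at the transition state of the propyl member, 31%, is larger than that at the transition state of the 1,3-dioxolan-2-yl member, 24%.

How do the two new bonds stand against each other within one member? We take the propyl member, then the other: at the transition state of the propyl member, S5-C9 and C8-N7 are about equally far along, and C8-N7 and S5-C9 are about equally far along at the transition state of the 1,3-dioxolan-2-yl member.

Back at the carbon bearing the group, we can write the two charges next to each other: the charge on C8 at the transition state of the 1,3-dioxolan-2-yl member, 0.12 e, is more negative than that at the transition state of the propyl member, 0.18 e.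

Where on the path do these saddle points stand? In the calculation, the transition state is early in both members.

And where does the step end? The reaction energy in electronic energy between the minima at the two ends of the path at ωB97M-V/def2-TZVP//B3LYP-D3(BJ)/def2-SVP in the gas phase for the 1,3-dioxolan-2-yl member, -43.5 kcal/mol, is lower than that for the propyl member, -36.0 kcal/mol.

Two last numbers go on the board, one for each member. The propyl member has a barrier of 9.3 kcal/mol in electronic energy above the complex of the two partners at B3LYP-D3(BJ)/def2-SVP in the gas phase for the propyl member. The 1,3-dioxolan-2-yl member has a barrier of 5.3 kcal/mol in electronic energy above the complex of the two partners at B3LYP-D3(BJ)/def2-SVP in the gas phase for the 1,3-dioxolan-2-yl member.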